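In `CCCc1ccc[c:4]([O:3][C:8](C)=[S:1])c1>>CCCc1ccc[c:4]([S:1][C:8](C)=[O:3])c1` two bonds change at the ring carbon C4: C4-S1 forms and C4-O3 breaks. At the other end of the migrating link stands C8, where O3-C8 rises to a double bond and C8-S1 drops to a single bond. The propyl group stays on the ring, and the methyl group stays on C8.

The step drawn here, read from left to right, is a 1,3 shift of an aryl group from oxygen to sulfur in O-aryl thiono compounds.

The ring carbon C4 has to pass from O3 to S1, and a saddle point stands between the two ends. How high is it above the reactant? And once it has a height, does that height stay one number when the kind of energy changes?

What follows is electronic energy at ωB97M-V/def2-TZVP on geometries from B3LYP-D3(BJ)/def2-SVP in the gas phase, with each barrier counted from the reactant at its lowest located minimum, wherever nothing else is named. In the calculation the saddle point carries a 44.3 kcal/mol barrier at ωB97M-V/def2-TZVP//B3LYP-D3(BJ)/def2-SVP in the gas phase, in electronic energy, above the reactant at its lowest located minimum.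

What happens to that figure once the molecule is allowed its vibrations? With zero-point energy the saddle point carries a 42.5 kcal/mol barrier at ωB97M-V/def2-TZVP//B3LYP-D3(BJ)/def2-SVP in the gas phase, in electronic energy with zero-point energy, above the reactant at its lowest located minimum. The same shift can be read on the level that supplied the geometries. The barrier, counted from the reactant at its lowest located minimum, falls by 1.8 kcal/mol when electronic energy with zero-point energy takes the place of electronic energy at B3LYP-D3(BJ)/def2-SVP in the gas phase.

Where does the enthalpy stand? The enthalpy of activation is the enthalpy of the saddle point minus that of the reactant, both taken at the same temperature and pressure. The computed value is a 42.5 kcal/mol barrier at ωB97M-V/def2-TZVP//B3LYP-D3(BJ)/def2-SVP in the gas phase, in enthalpy, above the reactant at its lowest located minimum. The barrier, counted from the reactant at its lowest located minimum, falls by 1.8 kcal/mol when enthalpy takes the place of electronic energy at B3LYP-D3(BJ)/def2-SVP in the gas phase.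

And the free energy? The harmonic treatment gives a 41.6 kcal/mol barrier at ωB97M-V/def2-TZVP//B3LYP-D3(BJ)/def2-SVP in the gas phase, in free energy (harmonic, 1 atm), above the reactant at its lowest located minimum. The barrier, counted from the reactant at its lowest located minimum, falls by 2.7 kcal/mol when free energy (harmonic, 1 atm) takes the place of electronic energy at B3LYP-D3(BJ)/def2-SVP in the gas phase.

Does the treatment of the low modes move that figure? Handled after Grimme, they give a 42.0 kcal/mol barrier at ωB97M-V/def2-TZVP//B3LYP-D3(BJ)/def2-SVP in the gas phase, in free energy (low modes after Grimme, 1 atm), above the reactant at its lowest located minimum. The barrier, counted from the reactant at its lowest located minimum, falls by 2.3 kcal/mol when free energy (low modes after Grimme, 1 atm) takes the place of electronic energy at B3LYP-D3(BJ)/def2-SVP in the gas phase.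

One choice remains on this path, the standard state. With the harmonic treatment, the other standard state gives a 41.6 kcal/mol barrier at ωB97M-V/def2-TZVP//B3LYP-D3(BJ)/def2-SVP in the gas phase, in free energy (harmonic, 1 M), above the reactant at its lowest located minimum. With the low modes after Grimme, it gives a 42.0 kcal/mol barrier at ωB97M-V/def2-TZVP//B3LYP-D3(BJ)/def2-SVP in the gas phase, in free energy (low modes after Grimme, 1 M), above the reactant at its lowest located minimum.

Where does the step lead once the saddle point is passed, with sulfur on the ring and the carbon-oxygen double bond in place?

The step has a -12.6 kcal/mol reaction energy at ωB97M-V/def2-TZVP//B3LYP-D3(BJ)/def2-SVP in the gas phase, in electronic energy, between the minima at the two ends of the path. The calculation also reports a -12.0 kcal/mol reaction energy at B3LYP-D3(BJ)/def2-SVP in the gas phase, in electronic energy, between the minima at the two ends of the path.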